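Look at the two molecules on the left, `C[C:3]#[N:8]` and `CC[CH:2](C)[NH2:7]`. C3 carries a methyl group and is triple-bonded to N8. C2, in the other molecule, carries a methyl group, an ethyl group, the hydrogen H2 and the nitrogen N7, and N7 carries H7. Which bonds have to change to reach `[H]/[N:8]=[CH:3]/C` and `[H]/[N:7]=[C:2](/C)CC`? Two bonds form, C3-H2 and N8-H7, and two break, C2-H2 and N7-H7. C2-N7 rises to a double bond, and C3-N8, a triple bond as drawn on the left, is drawn as a double bond on the right.

The saddle point of this step was optimised at B3LYP-D3(BJ)/def2-SVP in the gas phase, and there the reacting atoms form a ring of six atoms. The minima on both sides were optimised at that level as well, and every other level in this case is a single point on those structures. So what is open? How high is the barrier at each level, what is the reaction energy, and how far do the numbers differ from level to level?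

Unless something else is named, an energy here is an electronic energy at B3LYP-D3(BJ)/def2-SVP in the gas phase, and a barrier is counted from the separated molecules. How high is the barrier, then? The calculation gives a 32.8 kcal/mol barrier in electronic energy above the separated molecules at B3LYP-D3(BJ)/def2-SVP in the gas phase. Take the dispersion term out of the name of the level, and you have a 38.4 kcal/mol barrier in electronic energy above the separated molecules at B3LYP/def2-SVP//B3LYP-D3(BJ)/def2-SVP in the gas phase. Two further levels bring other functionals and another basis set. The first of them yields a 45.2 kcal/mol barrier in electronic energy above the separated molecules at M06-2X/def2-TZVP//B3LYP-D3(BJ)/def2-SVP in the gas phase. The second yields a 45.2 kcal/mol barrier in electronic energy above the separated molecules at ωB97M-V/def2-TZVP//B3LYP-D3(BJ)/def2-SVP in the gas phase.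

Now turn to the other end of the step. What separates the two sides? You start from a reaction energy of 9.3 kcal/mol in electronic energy between the separate, relaxed molecules of the two sides at B3LYP-D3(BJ)/def2-SVP in the gas phase. Next comes a reaction energy of 9.1 kcal/mol in electronic energy between the separate, relaxed molecules of the two sides at B3LYP/def2-SVP//B3LYP-D3(BJ)/def2-SVP in the gas phase. The third level has a reaction energy of 12.8 kcal/mol in electronic energy between the separate, relaxed molecules of the two sides at M06-2X/def2-TZVP//B3LYP-D3(BJ)/def2-SVP in the gas phase. The fourth has a reaction energy of 11.3 kcal/mol in electronic energy between the separate, relaxed molecules of the two sides at ωB97M-V/def2-TZVP//B3LYP-D3(BJ)/def2-SVP in the gas phase.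

Back to the barrier, and to the shifts, in the same order of levels. What does the dispersion term do? At B3LYP-D3(BJ)/def2-SVP, in electronic energy, the D3(BJ) dispersion term lowers the barrier, counted from the separated molecules, by 5.6 kcal/mol. And the next level on your list? Set against B3LYP-D3(BJ)/def2-SVP, M06-2X/def2-TZVP//B3LYP-D3(BJ)/def2-SVP raises the barrier, counted from the separated molecules, by 12.5 kcal/mol, both in electronic energy in the gas phase. And the last one? Set against B3LYP-D3(BJ)/def2-SVP, ωB97M-V/def2-TZVP//B3LYP-D3(BJ)/def2-SVP raises the barrier, counted from the separated molecules, by 12.4 kcal/mol, both in electronic energy in the gas phase.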